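Which bonds change in this step, and what sits at the reacting atoms? In the reactant `COC(=O)[C@:6]12[C@H]([N+](=O)[O-])[C@H](C)[C@H:8]([CH:3]=[CH:5]1)[O:2][C:1]2=O`, C6 carries the methyl ester group and stands next to a ring carbon bearing the nitro group, and C8 stands next to a ring carbon bearing the methyl group. The step as drawn is `COC(=O)[C@:6]12[C@H]([N+](=O)[O-])[C@H](C)[C@H:8]([CH:3]=[CH:5]1)[O:2][C:1]2=O>>COC(=O)[C:6]1=[CH:5][CH:3]=[CH:8][C@@H](C)[C@H]1[N+](=O)[O-].O=[C:1]=[O:2]`. As drawn, from left to right, this step is a retro-Diels-Alder loss of carbon dioxide from the bicyclic adduct of a 2-pyrone and an alkene. The reactant is a bridged bicycle with C6 and C8 as its bridgeheads, and three bridges of two atoms each link them: C5 and C3, joined by a double bond; the nitro-bearing and methyl-bearing carbons; and C1 and O2, where C1 also carries a carbonyl oxygen. C3, C5 and C8 each hold one hydrogen, and C6 holds none. Two bonds break: C6-C1 breaks and C8-O2 breaks. O2-C1 rises to a double bond, and C1, its carbonyl oxygen and O2 make up the product `O=C=O`, carbon dioxide. C6-C5 rises to a double bond, C3-C8 rises to a double bond, and C5-C3 drops to a single bond. The other product, `COC(=O)[C:6]1=[CH:5][CH:3]=[CH:8][C@@H](C)[C@H]1[N+](=O)[O-]`, is a six-membered ring diene whose diene ends are C6, with the ester group, and C8, with its one hydrogen. The zero of every barrier is the reactant at its lowest located minimum; all barriers rest on electronic energies from B3LYP-D3(BJ)/def2-SVP; a solvent model enters by single points alone, on the geometries optimised in the gas phase. For this step the calculation gives a barrier of 28.4 kcal/mol in the gas phase and of 27.4 kcal/mol in a conductor-like polarizable continuum model of toluene: the change of medium shifts the barrier by -1.0 kcal/mol. Taking the 400 counted steps of the class together, eight of ten shifts lie from -1.2 kcal/mol to -0.3 kcal/mol, around a median of -0.9 kcal/mol; this step belongs to those counted and lies within that span. Should a further step of the class come up, its barrier in the gas phase less 0.9 kcal/mol stands for the one in the conductor-like model of toluene, the margin being 0.6 kcal/mol (so far does the span reach from its median); the margin tells how well the one medium's barrier can stand in for the other's, nothing on the continuum model's accuracy; with 0.6 kcal/mol of margin on 0.9 kcal/mol, eight cases of ten share the sign of the shift, while its size runs from -1.2 kcal/mol to -0.3 kcal/mol. With this step's own numbers the rule reads 28.4 kcal/mol less 0.9 kcal/mol, or 27.5 kcal/mol; computed in the conductor-like model of toluene, the barrier is 27.4 kcal/mol, so that 0.1 kcal/mol lies between the two, inside the margin; without the 0.9 kcal/mol of the rule the gap is 1.0 kcal/mol.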